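At the reactant end of the path two separate molecules are present, and each atom that will react carries a label. They are `[CH:3]#[N+:4][CH2-:1]` and `Clc1ccccc1C[C:8]#[CH:7]`, and the step as drawn runs `[CH:3]#[N+:4][CH2-:1].Clc1ccccc1C[C:8]#[CH:7]>>Clc1ccccc1C[C:8]1=[CH:7][CH:3]=[N:4][CH2:1]1`.

The first molecule is a chain of three heavy atoms. C3 carries one hydrogen and a triple bond to N4. N4 bears a formal positive charge and a single bond to C1. C1 is a methylene end with a formal negative charge. The second molecule ends in a triple bond between C7 and C8. C7 carries one hydrogen. C8 carries a methylene group, and this methylene group links to a benzene ring with a chlorine atom on the neighbouring ring carbon.

The step drawn here, read from left to right, is a 1,3-dipolar cycloaddition of a nitrile ylide to an alkyne.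

Read off the drawing, two bonds form. C3-C7 forms between the two carbons that carry one hydrogen each, and C1-C8 forms between the methylene end and the alkyne carbon that carries the methylene link. The drawn product holds a five-membered ring with one nitrogen atom. In that ring C7 and C8 share a double bond, and so do C3 and N4, while the chlorinated benzene ring stays attached through its methylene link.

Energies and bond orders need their terms. Here energies are given in electronic energy at B3LYP-D3(BJ)/def2-SVP in the gas phase, unless something else is named, and a barrier is counted from the complex of the two partners. Likewise, bond orders are Wiberg bond orders in the IAO basis.

How high is the barrier to forming C3-C7 and C1-C8? The calculation arrives at a barrier in electronic energy above the complex of the two partners at B3LYP-D3(BJ)/def2-SVP in the gas phase that comes to 11.8 kcal/mol. Right beside it stands a barrier in electronic energy above the complex of the two partners at ωB97M-V/def2-TZVP//B3LYP-D3(BJ)/def2-SVP in the gas phase that comes to 13.7 kcal/mol.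

Where on the path does the transition state lie? The transition state lies at 26% of the stretch of the path in which the bonds change. The atoms to look at there are C3 with C7 and C1 with C8. At 26% of the stretch of the path in which the bonds change the electronic energy at B3LYP-D3(BJ)/def2-SVP in the gas phase is 11.8 kcal/mol above the complex of the two partners, with C3-C7 at 2.41 Å (bond order 0.24), C1-C8 at 2.49 Å (0.21).

Which of the two new bonds, C1-C8 or C3-C7, has come further at this point? At the transition state, C1-C8 and C3-C7 are about equally far along.

How does this transition state rate as early or late, with C3-C7 and C1-C8 as the measure? Early or late is judged here by the bond orders: on average the two forming bonds have come 20% of their way at the transition state (early under 40%, late over 60%), which makes it early; the place on the way, in per cent of the stretch, is a second measure.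

Do C3-C7 and C1-C8 change together or one after the other? Along the path C1-C8 and C3-C7 change together. Along the path the bonds change in one stage. C3-C7 reaches half of its change at 49% of the stretch of the path in which the bonds change, and C1-C8 reaches half of its change at 48% of that stretch.

The bonds to look at again are C3-C7 and C1-C8. At 97% of the stretch of the path in which the bonds change the electronic energy at B3LYP-D3(BJ)/def2-SVP in the gas phase is 75.0 kcal/mol below the complex of the two partners, with C3-C7 at 1.59 Å (bond order 1.03), C1-C8 at 1.65 Å (0.96). From the point at 97% of that stretch the energy has 13.4 kcal/mol yet to fall to the minimum at the product end of the path. The calculation finds a -88.4 kcal/mol reaction energy in electronic energy between the minima at the two ends of the path at B3LYP-D3(BJ)/def2-SVP in the gas phase.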